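`[H]/N=[CH:2]\C.[H]/N=[C:6](/C)[N:1](C)N`

The bonds to make, C6-C2 and N1-H2, and the bonds to break, C2-H2 and N1-C6, all have their non-hydrogen atoms labelled on this reaction: `[H]/N=[CH:2]\C.[H]/N=[C:6](/C)[N:1](C)N>>C[NH:1]N.[H]/N=[C:6](C)\[C:2](C)=N\[H]`. In this step, as in every member of its class, a carbon-carbon bond forms, a hydrogen-nitrogen bond forms, a carbon-hydrogen bond breaks and a carbon-nitrogen bond breaks; the members are steps that start from two molecules, all from a public data set and recomputed here. Of a structure only the changing bonds, and which of them have an atom in common, decide on membership; 10 non-hydrogen atoms is the largest member's size. One partner, `[H]/N=[CH:2]\C`, is a two-carbon imine. Its imine carbon, C2, carries a methyl group and the hydrogen H2, and it has a double bond to a nitrogen with one hydrogen on it. The other partner, `[H]/N=[C:6](/C)[N:1](C)N`, has C6 as its reacting carbon. C6 carries a methyl group, has a double bond to a nitrogen with one hydrogen on it, and has a single bond to N1. Besides C6, N1 carries a methyl group and an amino group, and it has no hydrogen of its own. H2 passes from C2 to N1, and C6 exchanges N1 for C2 as its partner. At the saddle point C2, H2, N1 and C6 form a ring of four atoms. One product is methylhydrazine, `C[NH:1]N`, in which N1 now bears the former H2 where C6 used to be. The other is `[H]/N=C(C)\C(C)=N\[H]`, in which the two imine carbons are joined to each other and each bears a methyl group and its imine nitrogen. Both barriers are electronic energies in the gas phase, counted from the separated molecules, on geometries from B3LYP-D3(BJ)/def2-SVP. This step's barrier reads 76.4 kcal/mol at B3LYP/def2-SVP and 69.1 kcal/mol at B3LYP-D3(BJ)/def2-SVP, a move by -7.3 kcal/mol. Over 130 steps of the class, computed alike, that change has a median of -6.1 kcal/mol; its middle eight tenths run from -7.7 kcal/mol to -4.8 kcal/mol: this step lies inside that span. For a next step computed alike expect the barrier at B3LYP-D3(BJ)/def2-SVP within 1.6 kcal/mol of its barrier at B3LYP/def2-SVP plus the class's median: of the steps counted, eight of ten or more bear that out. If nothing is added, this step's barrier at B3LYP/def2-SVP is 7.3 kcal/mol off the one at B3LYP-D3(BJ)/def2-SVP; the class's median added gives a sum of 70.3 kcal/mol, 1.2 kcal/mol away: within the allowance. The 130 steps counted include this step.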